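Let us put the step on the board: `O=c1o[cH:1][c:2](C(F)(F)F)[cH:5][cH:8]1.CO[C:3]#[CH:4]>>CO[C:3]1=[CH:4][C@H:8]2C(=O)O[C@@H:1]1[C:2](C(F)(F)F)=[CH:5]2`. Start with the six-membered ring on the left. C1 carries a hydrogen and is bonded to the ring oxygen, and its neighbour C2 bears the trifluoromethyl group. C8 carries a hydrogen and is bonded to the ring carbonyl carbon, while C5 sits between C2 and C8. On the partner, C3 bears the methoxy group and C4 bears a hydrogen.

Now the product as drawn. C8-C4 and C1-C3 are new bonds, so two bonds form. C1 and C8 end up joined by three bridges: the ring oxygen with the carbonyl carbon, C2 with C5, and C3 with C4. C2-C1 drops to a single bond, C8-C5 drops to a single bond, and C5-C2 rises to a double bond. The triple bond C4-C3 becomes a double bond.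

The step drawn here, read from left to right, is a Diels-Alder reaction of a 2-pyrone with an alkyne.

How high is the saddle point of this step? One saddle point can carry several numbers, all correct, so which do we quote, and how far does it move when the method changes while the structures stay put? We begin by fixing our convention: what follows is electronic energy at ωB97M-V/def2-TZVP on geometries from B3LYP-D3(BJ)/def2-SVP in the gas phase wherever nothing else is named, with each barrier counted from the separated molecules. The calculation finds a barrier of 21.3 kcal/mol in electronic energy above the separated molecules at ωB97M-V/def2-TZVP//B3LYP-D3(BJ)/def2-SVP in the gas phase for this step.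

Now we change the method alone. Keeping the structures of the saddle point and of the minima on both sides as B3LYP-D3(BJ)/def2-SVP gave them, the barrier in electronic energy above the separated molecules in the gas phase is 17.2 kcal/mol at B3LYP-D3(BJ)/def2-SVP, 24.4 kcal/mol at B3LYP/6-31G(d), 16.2 kcal/mol at B3LYP-D3(BJ)/6-31G(d), 20.8 kcal/mol at ωB97X-D/def2-SVP and 21.3 kcal/mol at ωB97M-V/def2-TZVP.

We can read these entries against the level that supplied the structures. Set against B3LYP-D3(BJ)/def2-SVP, B3LYP/6-31G(d)//B3LYP-D3(BJ)/def2-SVP raises the barrier, counted from the separated molecules, by 7.2 kcal/mol, both in electronic energy in the gas phase. We go on along the row: set against B3LYP-D3(BJ)/def2-SVP, B3LYP-D3(BJ)/6-31G(d)//B3LYP-D3(BJ)/def2-SVP moves the barrier, counted from the separated molecules, by 1.0 kcal/mol, which counts as about the same, both in electronic energy in the gas phase. Then comes the next entry: set against B3LYP-D3(BJ)/def2-SVP, ωB97X-D/def2-SVP//B3LYP-D3(BJ)/def2-SVP raises the barrier, counted from the separated molecules, by 3.6 kcal/mol, both in electronic energy in the gas phase.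

Where does the step lead?

The step has a reaction energy in electronic energy between the minima at the two ends of the path at ωB97M-V/def2-TZVP//B3LYP-D3(BJ)/def2-SVP in the gas phase that comes to -45.2 kcal/mol.

The path also has a reaction energy in electronic energy between the minima at the two ends of the path at B3LYP-D3(BJ)/def2-SVP in the gas phase that comes to -40.8 kcal/mol.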